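Question: which bonds between the labelled atoms have to be made and broken in `c1ccc([C:3]#[N+:4][S-:8])cc1.C[Si](C)(C)[C:1]#[CH:9]>>C[Si](C)(C)[c:1]1[s:8][n:4][c:3](-c2ccccc2)[cH:9]1`, and what does the calculation give for the barrier of this step?

The step drawn here, read from left to right, is a 1,3-dipolar cycloaddition of a nitrile sulfide to an alkyne.

Answer: the drawing has two bonds to make, C3-C9 and S8-C1. The nitrile sulfide offers a chain of three atoms, C3, N4 and S8. C3 carries a phenyl group and is triple-bonded to N4, N4 bears the formal positive charge, and S8, at the other end of the chain, bears the formal negative charge. The alkyne has its triple bond between C9 and C1, with a trimethylsilyl group on C1 and one hydrogen on C9. The carbon end of the chain therefore bonds to the alkyne carbon that bears hydrogen, and the sulfur end bonds to the alkyne carbon that bears silicon. Nothing is cut outright. C3-N4 is drawn triple in the reactant and double in an alternating drawing of the product ring, and C9-C1 is likewise drawn triple in the reactant and double in that same drawing. The atoms C1, S8, N4, C3 and C9 make up the five-membered ring of the product, which carries the phenyl group on C3, the trimethylsilyl group on C1 and a hydrogen on C9. The product bears no formal charges.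

The geometries are those optimised in the gas phase, and a solvent model enters by single-point energies on them; every barrier here is an electronic energy at B3LYP-D3(BJ)/def2-SVP; barriers are heights above the separated molecules. The barrier of this step is 3.5 kcal/mol in the gas phase, 5.0 kcal/mol in a conductor-like polarizable continuum model of toluene; that makes a shift of +1.5 kcal/mol. Across the 413 steps counted in this class, the same change of medium shifts the barrier by +1.3 kcal/mol in the median, and by +1.0 kcal/mol to +2.0 kcal/mol in eight of ten; this step is one of the counted; it lies within that span. Turning to a further step of this class, the barrier in the gas phase plus 1.3 kcal/mol serves as the estimate of the one in the conductor-like model of toluene; the margin that goes with the estimate is 0.7 kcal/mol, the span's greatest distance from the median; that margin is on the change of medium alone; the margin of this class is larger than half of its median shift (0.7 kcal/mol against 1.3 kcal/mol): in eight of ten counted steps the barrier shifts the same way, by +1.0 kcal/mol at one end and +2.0 kcal/mol at the other. Worked through for this step, 3.5 kcal/mol plus 1.3 kcal/mol equals 4.8 kcal/mol; the calculation in the conductor-like model of toluene gives 5.0 kcal/mol; the two lie 0.2 kcal/mol apart, inside the margin; the barrier in the gas phase, left as it is, lies 1.5 kcal/mol from the value computed in the conductor-like model of toluene.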